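The forecaster saw two drawn molecules, the product, the bonds that change, and the setting in which the energy was asked for; it saw no computed number. To fix names, partner A is `[CH2:5]=[CH:7]/[CH:9]=[CH:3]/SC`, which bears C3, C5, C7 and C9, and partner B is `C=CC(=O)[CH:4]=[CH2:1]`, which bears C1 and C4. The labelled step is `CS/[CH:3]=[CH:9]/[CH:7]=[CH2:5].C=CC(=O)[CH:4]=[CH2:1]>>C=CC(=O)[C@@H:4]1[C@H:3](SC)[CH:9]=[CH:7][CH2:5][CH2:1]1`. In partner A the methylthio group stands on C3, and the chain of four carbons runs from C3 through C9 and C7 to the methylene end C5. In partner B the ketone carbon is attached to C4, and C1 is the methylene end of that double bond. As drawn, C5-C1 forms and C3-C4 forms, so a cyclohexene ring closes in the product. Within that ring C7-C9 rises to a double bond, while C1-C4, C3-C9 and C5-C7 drop to single bonds. The shape asked about has the reacting atoms in a ring of six, endo, with the ketone carbonyl group s-cis to the reacting C1-C4 double bond.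

From these structures the forecaster reasoned that the sulfur substituent raises the filled frontier orbital of its molecule and gathers the terminal density at C5. It reasoned that the ketone lowers the empty orbital of the other molecule and gathers it at C1. The forecaster concluded that the pairing of C5 with C1 should be the stronger match, so that this contact should be the tighter one at the saddle point. The contact between the two substituted carbons, C3 and C4, was expected to trail it, and the forecaster thought that the difference between the two lengths would be large. The same pairing of a raised filled orbital with a lowered empty one should, in the forecaster's view, ease the climb from the separated molecules. The forecaster argued that a long second contact and an uneven closure would place the saddle point toward the reactant side.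

The geometry comes up before any energy. The optimised saddle point, which has a single imaginary frequency of 464i cm-1, shows a C5-C1 distance of 2.00 Å at the transition state. For this contact, the forecast of 2.10 Å for C5-C1 is 0.10 Å longer than the calculated value and counts as a hit. The other new contact, between the two substituted carbons, appears with a C3-C4 distance of 2.78 Å. The forecast of 2.62 Å for C3-C4 is 0.16 Å shorter than the calculated value. At the far end of the path the ring is closed, with a C5-C1 distance of 1.53 Å at the product end of the path and a C3-C4 distance of 1.55 Å.

How much bonding do these lengths carry? Here charges are IAO charges and bond orders are Wiberg bond orders in the IAO basis, at B3LYP-D3(BJ)/def2-SVP. By that count, C5-C1 has made 49% of its change in bond order at the transition state, and C3-C4 has made 14% of its change in bond order. The motion along the imaginary mode can be divided between the two contacts: of the stretching of the two forming bonds in the imaginary mode, C5-C1 makes up 95%. Across both contacts, the two forming bonds have made 31% of their change in bond order on average at the transition state. On the place of the saddle point along the path, the blind forecast that the transition state would be early holds: the transition state is early. The form of the whole path is a separate matter, and the path runs in two stages through a single transition state, with no minimum between them. Charge passes between the two molecules as well: partner A has given up 0.19 e of charge at the transition state.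

The height of the climb remains. As a convention, energies are given in electronic energy at ωB97M-V/def2-TZVP//B3LYP-D3(BJ)/def2-SVP in the gas phase, unless something else is named, and a barrier is counted from the separated molecules. The frontier orbitals give a gap of 3.2 eV from the HOMO of partner A to the LUMO of partner B at B3LYP-D3(BJ)/def2-SVP. The surrounding medium was also varied in the calculation: going from the gas phase to the SMD (solvation model based on density) continuum model of acetonitrile at B3LYP-D3(BJ)/def2-SVP, in electronic energy, moves the barrier, counted from the separated molecules, by 0.2 kcal/mol, which counts as about the same. The product side lies at a -45.2 kcal/mol reaction energy in electronic energy between the separate, relaxed molecules of the two sides at ωB97M-V/def2-TZVP//B3LYP-D3(BJ)/def2-SVP in the gas phase. The choice of functional and basis on the fixed geometries gives a spread of values: with the saddle point and the minima on both sides kept as optimised at B3LYP-D3(BJ)/def2-SVP, the barrier in electronic energy above the separated molecules in the gas phase comes to 2.6 kcal/mol at B3LYP-D3(BJ)/def2-SVP, 1.0 kcal/mol at PBE0-D3(BJ)/def2-SVP, 3.9 kcal/mol at PBE0-D3(BJ)/def2-TZVP, 9.1 kcal/mol at ωB97X-D/6-311+G(d,p) and 10.8 kcal/mol at ωB97M-V/def2-TZVP. Against the last of these, the blind forecast of 13.5 kcal/mol for the barrier in electronic energy above the separated molecules at ωB97M-V/def2-TZVP//B3LYP-D3(BJ)/def2-SVP in the gas phase lies 2.7 kcal/mol over the calculated value.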